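Start with what the forecaster had in hand: the structures, the bonds that change, the level, the medium and the question asked. It had no number from the calculation, and you have none yet either. Here is the step as it saw it: `C[C:5]1=[CH:8][CH2:3][CH:7]=[C:9](c2cccc(Cl)c2)[CH2:10]1>>C[c:5]1[cH:8][cH:3][cH:7][c:9](-c2cccc(Cl)c2)[cH:10]1.[H][H]`. The step drawn here, read from left to right, is a loss of dihydrogen from a cyclohexa-1,4-diene to an arene.

What can you read off the drawing? Walk round the ring and you pass C5, C8, C3, C7, C9 and C10, six carbons. C5 carries the methyl group, and C9 carries the chlorophenyl group, with a chlorine on that outer ring. C8-C5 and C9-C7 are drawn as double bonds. C3 and C10 are the two ring carbons outside those double bonds: H3 sits on C3, and H10 sits on C10. The bonds that break are H3-C3 and C10-H10, and the one that forms is H3-H10, so the two hydrogens leave as dihydrogen.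

So what did the forecaster make of this? The forecaster reasoned that the two hydrogens would be pulled together while both carbon-hydrogen bonds stretched. The forecaster argued that breaking two such bonds at once should set the height of the barrier. It expected the methyl group and the chlorophenyl group to lower that barrier slightly. The chlorine was thought to be too remote to act on the transfer. The forecaster judged the step to be close to thermoneutral, and it concluded that the transition state should be central. It pictured stretched carbon-hydrogen bonds and a hydrogen-hydrogen bond already largely made. The forecaster guessed a figure for the barrier and a length for each of C10-H10 and H3-H10.

Now to the calculation, and to the energies. The level is ωB97M-V/def2-TZVP//B3LYP-D3(BJ)/def2-SVP in the gas phase and the energies are given in electronic energy, unless something else is named; a barrier is counted from the minimum at the reactant end of the path. How do the two ends of the path compare? Here the calculation has a reaction energy of 0.7 kcal/mol in electronic energy between the minima at the two ends of the path at ωB97M-V/def2-TZVP//B3LYP-D3(BJ)/def2-SVP in the gas phase. And how high is the climb between them? The climb comes out as a barrier of 50.1 kcal/mol in electronic energy above the minimum at the reactant end of the path at ωB97M-V/def2-TZVP//B3LYP-D3(BJ)/def2-SVP in the gas phase. The blind forecast of 45.0 kcal/mol for the barrier in electronic energy above the minimum at the reactant end of the path at ωB97M-V/def2-TZVP//B3LYP-D3(BJ)/def2-SVP in the gas phase lies 5.1 kcal/mol under the calculated value.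

Next, the bonds that break. Take the hydrogen on C10: you have C10-H10 at 1.11 Å at the reactant end of the path and then C10-H10 at 1.50 Å at the transition state. The forecast of 1.45 Å for C10-H10 is 0.05 Å shorter than the calculated value and counts as a hit. What of the hydrogen on C3? There the optimised structures have H3-C3 at 1.11 Å at the reactant end of the path and then H3-C3 at 1.51 Å at the transition state. Set side by side, H3-C3 at the transition state, 1.51 Å, and C10-H10, 1.50 Å, are about the same. And the new bond? Take its two values in turn: H3-H10 at 0.76 Å at the product end of the path and H3-H10 at 1.03 Å at the transition state. The forecast of 1.02 Å for H3-H10 is 0.01 Å shorter than the calculated value and counts as a hit.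

Lengths are one measure of a bond, and there is another. By bond order is meant the Wiberg bond order in the IAO basis, by charge the IAO charge, at B3LYP-D3(BJ)/def2-SVP. The two bonds that break show an H3-C3 bond order of 0.45 at the transition state and a C10-H10 bond order of 0.47, and the new bond shows an H3-H10 bond order of 0.43. Now look round the ring. The bonds at C3 show a C3-C8 bond order of 1.19 and a C3-C7 bond order of 1.20. Those at C10 show a C5-C10 bond order of 1.17 and a C10-C9 bond order of 1.16. The two drawn double bonds show a C8-C5 bond order of 1.67 and a C9-C7 bond order of 1.62.

Next come the charges on the hydrogens, where you find 0.14 e on H3 at the reactant end of the path and 0.03 e on H3 at the transition state. For the other hydrogen you find 0.13 e on H10 at the reactant end of the path and 0.03 e on H10 at the transition state.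

What does the whole path look like? Along the path the bonds change in one stage. Along the path H3-C3 and C10-H10 change together. The calculation also gives a synchronicity of 0.95 at the transition state. How far has each bond come? H3-C3 has covered 51% of the way to its product bond order at the transition state, and C10-H10 has covered 50% of the way to its product bond order. H3-H10 has covered 43% of the way to its product bond order. On average the three forming and breaking bonds stand at 48% of their change in bond order. The blind forecast that the transition state would be central holds: the transition state is central.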